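`FC(F)[C:6]#[N+:5][S-:3].C[C:9](C)=[CH:4]c1ccoc1`

In the sulfur-bearing molecule a difluoromethyl group sits on C6. The chain runs from C6 through N5, which bears the formal positive charge, to S3, which bears the formal negative charge. In the alkene, C9 carries two methyl groups, while C4 carries one hydrogen and a furan ring. The reaction as drawn is `FC(F)[C:6]#[N+:5][S-:3].C[C:9](C)=[CH:4]c1ccoc1>>C[C:9]1(C)[C:6](C(F)F)=[N:5][S:3][C@H:4]1c1ccoc1`. The step drawn here, read from left to right, is a 1,3-dipolar cycloaddition of a nitrile sulfide to an alkene. Two bonds form, C6-C9 and S3-C4, and C9-C4 drops to a single bond. C6-N5 is drawn triple on the left and double on the right.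

How high is the climb to the saddle point that joins these two molecules? Which kind of energy is being quoted, and from which starting point is it counted? How far does the number move when either choice changes?

Energies are given in electronic energy at ωB97M-V/def2-TZVP//B3LYP-D3(BJ)/def2-SVP in the gas phase, unless something else is named, and a barrier is counted from the separated molecules. The saddle point of this step carries a 9.2 kcal/mol barrier in electronic energy above the separated molecules at ωB97M-V/def2-TZVP//B3LYP-D3(BJ)/def2-SVP in the gas phase. Zero-point energy is the vibrational energy that a molecule keeps even in its lowest quantum state. With this term the calculation places the saddle point at a 10.2 kcal/mol barrier in electronic energy with zero-point energy above the separated molecules at ωB97M-V/def2-TZVP//B3LYP-D3(BJ)/def2-SVP in the gas phase. Enthalpy comes next, with a 9.7 kcal/mol barrier in enthalpy above the separated molecules at ωB97M-V/def2-TZVP//B3LYP-D3(BJ)/def2-SVP in the gas phase. The following kind is free energy, where the same saddle point stands at a 24.5 kcal/mol barrier in free energy (harmonic, 1 atm) above the separated molecules at ωB97M-V/def2-TZVP//B3LYP-D3(BJ)/def2-SVP in the gas phase. Going from electronic energy to free energy (harmonic, 1 atm) at B3LYP-D3(BJ)/def2-SVP in the gas phase raises the barrier, counted from the separated molecules, by 15.3 kcal/mol. The treatment of the low modes leads to a 24.6 kcal/mol barrier in free energy (low modes after Grimme, 1 atm) above the separated molecules at ωB97M-V/def2-TZVP//B3LYP-D3(BJ)/def2-SVP in the gas phase. A change of standard state brings a 22.6 kcal/mol barrier in free energy (harmonic, 1 M) above the separated molecules at ωB97M-V/def2-TZVP//B3LYP-D3(BJ)/def2-SVP in the gas phase and a 22.7 kcal/mol barrier in free energy (low modes after Grimme, 1 M) above the separated molecules at ωB97M-V/def2-TZVP//B3LYP-D3(BJ)/def2-SVP in the gas phase.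

The two molecules also form a complex at the reactant end of the path, and this minimum is a starting point of its own. From this minimum the calculation finds a 15.7 kcal/mol barrier in electronic energy above the complex of the two partners at ωB97M-V/def2-TZVP//B3LYP-D3(BJ)/def2-SVP in the gas phase. The same saddle point also has a 17.8 kcal/mol barrier in free energy (low modes after Grimme, 1 M) above the complex of the two partners at ωB97M-V/def2-TZVP//B3LYP-D3(BJ)/def2-SVP in the gas phase. How far apart do the two zeros lie? Counted from the complex of the two partners the barrier in electronic energy at B3LYP-D3(BJ)/def2-SVP in the gas phase is 9.7 kcal/mol higher than counted from the separated molecules. One caution: in a basis of this size each partner borrows the other's basis functions once the two are close, which lowers the complex and the transition state by a few kcal/mol against the separated molecules (basis-set superposition).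

The step has a reaction energy in electronic energy between the minima at the two ends of the path at ωB97M-V/def2-TZVP//B3LYP-D3(BJ)/def2-SVP in the gas phase that comes to -52.7 kcal/mol. The path has a reaction energy in electronic energy between the minima at the two ends of the path at B3LYP-D3(BJ)/def2-SVP in the gas phase that comes to -40.9 kcal/mol.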